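I start with the drawing: `[H]/[O+:7]=[C-:3]\[OH:4].CO[CH:1]([CH3:2])[CH3:8]>>CO[CH:1]=[CH2:8].[CH:3]([OH:4])([OH:7])[CH3:2]`. Partner A is `[H]/[O+:7]=[C-:3]\[OH:4]`, which bears C3, O4 and O7, and partner B is `CO[CH:1]([CH3:2])[CH3:8]`, which bears C1, C2, H8 and C8. C3 carries O4 and O7, and each oxygen carries a hydrogen. C1 carries the methoxy group and the methyl carbon C2. C8 sits next to C1 and carries H8. What must change? Two bonds form at C3: C3-H8 and C3-C2. Two bonds break: H8-C8 and C2-C1. C1-C8 rises to a double bond, and C3-O7 drops to a single bond. The methoxy group stays on C1. C3 ends with the former H8, C2, O4 and O7 around it. That is my map of the step, and I commit to it.

One convention now: by bond order is meant the Wiberg bond order in the IAO basis, at B3LYP-D3(BJ)/def2-SVP.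

Next, what the structures alone suggested. The forecaster reasoned that C3 would take a hydrogen into its empty orbital more readily than a saturated carbon. It reasoned that a small hydrogen could bridge C8 and C3. The forecaster argued that the methyl would have to invert and pass through a trigonal geometry between C1 and C3. The forecaster expected the hydrogen to stand close to C3 and the methyl to stand distant from it. The forecaster expected C3-H8 to be further along than C3-C2 at the transition state. The forecaster reasoned that breaking a strong carbon-carbon single bond with little charge relief would set the barrier.

Now the transition state. The optimised structure has C3-H8 at 1.16 Å and C3-C2 at 2.44 Å and H8-C8 at 1.77 Å and C2-C1 at 2.03 Å at the transition state. On the hydrogen distance, the forecast of 1.35 Å for C3-H8 came out 0.19 Å too long. The forecast of 2.25 Å for C3-C2 came out 0.19 Å too short.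

How far has each bond come? I take the pair at C3. C3-H8 has made 81% of its change in bond order, and C3-C2 has made 21% of its change in bond order. The blind forecast that C3-H8 would be further along than C3-C2 at the transition state holds: C3-H8 is further along than C3-C2 at the transition state. As for the sequence of this pair, along the path C3-C2 lags behind C3-H8. Now the pair that breaks. H8-C8 has made 83% of its change in bond order at the transition state, and C2-C1 has made 42% of its change in bond order.

Where does this point lie on the path? The transition state is central, and the four forming and breaking bonds have made 57% of their change in bond order on average at the transition state. The path has a single stage.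

What moves at the saddle point? The calculation finds a single imaginary frequency of 574i cm-1. C2-C1 makes up 44% of the stretching of the four forming and breaking bonds in the imaginary mode, and H8-C8 makes up 42% of the stretching of the four forming and breaking bonds in the imaginary mode.

I turn to the height of the step. The level is ωB97M-V/def2-TZVP//B3LYP-D3(BJ)/def2-SVP in the gas phase and the energies are given in electronic energy, unless something else is named; a barrier is counted from the complex of the two partners. The calculation arrives at a barrier in electronic energy above the complex of the two partners at ωB97M-V/def2-TZVP//B3LYP-D3(BJ)/def2-SVP in the gas phase that comes to 88.2 kcal/mol. The blind forecast of 58.0 kcal/mol for the barrier in electronic energy above the complex of the two partners at ωB97M-V/def2-TZVP//B3LYP-D3(BJ)/def2-SVP in the gas phase came out 30.2 kcal/mol too low.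

What does it cost to bend each partner into shape? The electronic distortion energy of partner A at B3LYP-D3(BJ)/def2-SVP in the gas phase, 4.9 kcal/mol, is smaller than that of partner B, 120.3 kcal/mol. The 4.9 kcal/mol of electronic energy to distort partner A, the 120.3 kcal/mol of electronic energy to distort partner B and the electronic interaction energy of -60.9 kcal/mol between them add up to the barrier of 64.3 kcal/mol in electronic energy above the separated molecules at B3LYP-D3(BJ)/def2-SVP in the gas phase.

Where does the step end? I land on a reaction energy in electronic energy between the minima at the two ends of the path at ωB97M-V/def2-TZVP//B3LYP-D3(BJ)/def2-SVP in the gas phase that comes to -8.1 kcal/mol.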